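The question is which bonds change in the step `COC(=O)c1ccc([C:4](=[CH2:5])[CH2:6][S@@:9](C)=[O:7])cc1>>COC(=O)c1ccc([C:4]([CH2:5][O:7][S:9]C)=[CH2:6])cc1` and how this step stands within its class. On the left, C4 carries a benzene ring with a methyl ester group in the para position, and it is doubly bonded to the methylene end C5. Also bonded to C4 is the methylene group C6, which links it to S9. S9 carries a methyl group, is doubly bonded to O7 and is drawn as a stereocentre. As drawn, from left to right, this step is a [2,3]-sigmatropic rearrangement of an allylic sulfoxide or selenoxide (the Mislow-Evans type). The molecule on the left is an allylic sulfoxide, and the molecule on the right is an allylic sulfenate ester, an isomer of it. In that product, O7 is singly bonded to both C5 and S9, and C6 is the methylene end of the double bond to C4. S9 carries only O7 and the methyl group, and it is drawn with no stereocentre. On the product side, C5-O7 is a new bond and C6-S9 is gone. S9-O7 drops to a single bond. C4-C6 rises to a double bond, and C5-C4 drops to a single bond. At the transition state, the reacting atoms C4, C5, O7, S9 and C6 form a ring of five atoms. All energies are electronic energies in the gas phase; one set of geometries, optimised at B3LYP-D3(BJ)/def2-SVP, serves both levels; a reaction energy is the difference between the reactant and the product, each at its lowest located minimum. This step's reaction energy reads -9.6 kcal/mol at B3LYP-D3(BJ)/def2-SVP and 1.5 kcal/mol at ωB97M-V/def2-TZVP; the shift is +11.1 kcal/mol; the two levels give the reaction energy opposite signs. For this class (139 counted steps), shifts run from +2.1 kcal/mol to +10.7 kcal/mol in eight cases of ten, with a median of +8.8 kcal/mol; among those counted, this step lies over that span. For a further step of this class, add 8.8 kcal/mol to its reaction energy at B3LYP-D3(BJ)/def2-SVP to estimate the one at ωB97M-V/def2-TZVP, usually to within 6.7 kcal/mol, as far as that span reaches from the median; such a margin covers the move from one level to the other and says nothing of the error left at the second. Applied to this step, the rule turns -9.6 kcal/mol into -0.8 kcal/mol (plus 8.8 kcal/mol); at ωB97M-V/def2-TZVP the calculation gives 1.5 kcal/mol, 2.3 kcal/mol away, inside the margin; a step beyond the span's end nearer the median can still lie inside the margin, which is the span's longer side.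

How often such an estimate holds was counted on some computed cases of the class; for further cases it may hold less often.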